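`CN1N[C:3](=O)[O:6][CH:9]=[CH:2]1`

Let us start with the bookkeeping of bonds. C3-C2 forms, and C3-O6 breaks; those are the two changes of connectivity. Beside them, C9-O6 rises to a double bond, and C9-C2 drops to a single bond. We write the whole step on the board as `CN1N[C:3](=O)[O:6][CH:9]=[CH:2]1>>CN1N[C:3](=O)[CH:2]1[CH:9]=[O:6]`.

Now we read the structures. In the reactant `CN1[CH:2]=[CH:9][O:6][C:3](=O)N1` the carbonyl carbon C3 hangs on the ring oxygen O6, O6 is attached to C9, and C9 is doubly bonded to C2, which in turn carries the methylated nitrogen. The ring as drawn has six members. In the product `CN1N[C:3](=O)[CH:2]1[CH:9]=[O:6]` the carbonyl carbon C3 is bonded to C2, the drawn ring has four members, and C9 with O6 stands outside that ring as an aldehyde group on C2. So the acyl carbon migrates from oxygen to carbon across the O6, C9, C2 unit. At the saddle point the reacting atoms C3, O6, C9 and C2 form a ring of four atoms.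

The saddle point and the minima on both sides of it are optimised at B3LYP-D3(BJ)/def2-SVP, and every other level we bring in is a single point on those geometries. What do we want to learn? How high is the barrier of this acyl shift at the level of the geometries? What do the other levels give for it? And what does the dispersion term contribute?

Before any energy goes on the board we fix our convention: what follows is electronic energy at B3LYP-D3(BJ)/def2-SVP in the gas phase wherever nothing else is named, with each barrier counted from the minimum at the reactant end of the path.

For the barrier itself, with the saddle point and the minima on both sides kept as optimised at B3LYP-D3(BJ)/def2-SVP, the barrier in electronic energy above the minimum at the reactant end of the path in the gas phase comes to 63.8 kcal/mol at B3LYP-D3(BJ)/def2-SVP, 64.2 kcal/mol at B3LYP/def2-SVP and 64.8 kcal/mol at ωB97M-V/def2-TZVP.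

Next the reaction energies, in the same order of levels. For the geometries' own level we write down a reaction energy of 16.1 kcal/mol in electronic energy between the minima at the two ends of the path at B3LYP-D3(BJ)/def2-SVP in the gas phase. Beside it we write a reaction energy of 15.5 kcal/mol in electronic energy between the minima at the two ends of the path at B3LYP/def2-SVP//B3LYP-D3(BJ)/def2-SVP in the gas phase. The third entry is a reaction energy of 13.3 kcal/mol in electronic energy between the minima at the two ends of the path at ωB97M-V/def2-TZVP//B3LYP-D3(BJ)/def2-SVP in the gas phase.

Now the shifts in the barrier. As for dispersion, at B3LYP-D3(BJ)/def2-SVP, in electronic energy, the D3(BJ) dispersion term moves the barrier, counted from the minimum at the reactant end of the path, by 0.3 kcal/mol, which counts as about the same. And for the remaining level, set against B3LYP-D3(BJ)/def2-SVP, ωB97M-V/def2-TZVP//B3LYP-D3(BJ)/def2-SVP moves the barrier, counted from the minimum at the reactant end of the path, by 1.0 kcal/mol, which counts as about the same, both in electronic energy in the gas phase.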